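The bonds to be made in `[N-:6]=[N+:9]=[O:8].COC(=O)C[C:1]#[C:2]C>>COC(=O)C[c:1]1[o:8][n:9][n:6][c:2]1C` are O8-C1, from the oxygen end of nitrous oxide to the alkyne carbon that carries the methylene group, and N6-C2, from the nitrogen end of nitrous oxide to the alkyne carbon that carries the methyl group. No bond is drawn as broken. Nitrous oxide is a chain of three atoms: N9 stands in the middle with a formal positive charge, N6 is the end with a formal negative charge, and O8 is the uncharged end. Each end is drawn with a double bond to N9. The other reactant is an open-chain alkyne with a methyl ester group, and its triple bond lies between C1 and C2. The methylene group on C1 links that carbon to the carbonyl carbon of the ester group. In the product, the five atoms C1, O8, N9, N6 and C2 form a new aromatic ring, drawn with no formal charge. O8-N9, N9-N6 and C1-C2 are now ring bonds, each drawn as aromatic.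

The numbers of 39 reactions of our own computing, each, as drawn, a 1,3-dipolar cycloaddition of nitrous oxide to an alkyne, stand together on a card (a summary in numbers, counted over reactions of one class) of this reaction's class; these reactions all pair nitrous oxide with a disubstituted alkyne. The setting: electronic energy, ωB97M-V/def2-TZVP//B3LYP-D3(BJ)/def2-SVP, the gas phase; a barrier is measured from the separated molecules. The card's barriers: median 29.0 kcal/mol; eight in ten from 27.3 kcal/mol to 30.2 kcal/mol. Tried on its own members, each left out in turn, the median of the others misses the calculated barrier by 1.0 kcal/mol on the mean; 95% of these estimates lie within two kcal/mol. This reaction's own estimate, made without it, is 29.0 kcal/mol. For this reaction the calculation gives a barrier of 28.8 kcal/mol. The range of eight in ten of the card's barriers has this one inside it. The estimate is 0.2 kcal/mol too high; this miss is smaller than the card's mean error, 1.0 kcal/mol. At the saddle point, O8-C1 measures 2.12 Å to 2.22 Å in eight of ten of the card's reactions, 2.18 Å by the card's estimate and 2.18 Å in the calculation; N6-C2 measures 1.98 Å to 2.07 Å in eight of ten of the card's reactions, 2.04 Å by the card's estimate and 2.05 Å in the calculation.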